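Question: for `C#[C:5][NH:2][C@@H:7](C)[NH:8]C>>[H]/[N:2]=[CH:7]/C.C#[C:5][NH:8]C`, which bonds change, what does the saddle point look like, and how high is the barrier?

The answer begins with the groups around the reacting atoms in `C#[C:5][NH:2][C@@H:7](C)[NH:8]C`. C7 carries a hydrogen, a methyl group and two nitrogen atoms, N2 and N8. N2 bears a hydrogen and C5, which belongs to an ethynyl group. N8 bears a hydrogen and a methyl group. The products are `[H]/[N:2]=[CH:7]/C` and `C#[C:5][NH:8]C`. Setting the two sides next to each other gives the list of changes. N2-C5 breaks and C7-N8 breaks. N8-C5 forms, so the ethynyl group sits on N2 in the reactant and on N8 in the product. C7-N2 rises to a double bond. The four reacting atoms N2, C5, N8 and C7 form a ring of four atoms at the transition state.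

What would one expect from the structures alone? The forecaster reasoned that a four-centre shift of a bond to an ethynyl carbon should be electronically unfavourable, and it reasoned that the barrier should be set accordingly. The forecaster argued that the lone pair on N2 would push toward C7 while C7-N8 stretches, so that breaking C7-N8 should cost less. The forecaster thought that the methyl group on C7 would help the positive character expected at that carbon. The forecaster judged that N2-C5 would be a strong bond, only partly repaid by the new bond to N8, so that N2-C5 should stay the tighter of the two breaking bonds. C7-N8 was therefore expected to be the stretched one and to be further along.

Now the geometry of the saddle point. The calculation gives lengths of 1.48 Å for N8-C5 and 1.64 Å for N2-C5 and 2.04 Å for C7-N8 at the transition state. On the ethynyl-nitrogen bond that breaks: the forecast of 1.75 Å for N2-C5 came out 0.11 Å too long, which counts as a hit. On the bond from C7 to the methylamino nitrogen: the forecast of 2.05 Å for C7-N8 came out 0.01 Å too long, which counts as a hit.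

How far has each bond come? A word on terms: by bond order is meant the Wiberg bond order in the IAO basis, by charge the IAO charge, at B3LYP-D3(BJ)/def2-SVP on the data set's geometries. For the two breaking bonds the calculation finds that C7-N8 has made 62% of its change in bond order at the transition state, and N2-C5 has made 39% of its change in bond order. On the comparison of these two: the blind forecast that C7-N8 would be further along than N2-C5 at the transition state holds: at the transition state, C7-N8 is further along than N2-C5. For the forming bond, N8-C5 has made 78% of its change in bond order at the transition state, and N8-C5 is further along than N2-C5 at the transition state. The future imine bond appears as C7-N2 with a bond order of 1.31 at the transition state. Over the whole set, the three forming and breaking bonds have made 60% of their change in bond order on average, and the transition state is central.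

Where does the charge sit in the four-membered ring? The calculation gives a charge of -0.41 e on N2 at the transition state and a charge of -0.28 e on N8 for the two nitrogen atoms. The two carbon atoms show a charge of 0.12 e on C7 and a charge of 0.05 e on C5.

Last come the energies, and their convention is this: what follows is electronic energy at B3LYP-D3/TZVP in the gas phase wherever nothing else is named, with each barrier counted from the reactant as the data set optimised it on its own. The energies are the RGD1 data set's own, at B3LYP-D3/TZVP; the set assigned the saddle point to this reaction with a trained classifier and reports no path followed from it at a DFT level; bond orders and charges are ours, at B3LYP-D3(BJ)/def2-SVP on the data set's geometries. For the forward step the calculation gives a barrier of 66.1 kcal/mol in electronic energy at B3LYP-D3/TZVP in the gas phase (above the reactant as the data set optimised it on its own). On this height: the blind forecast of 48.0 kcal/mol for the barrier in electronic energy at B3LYP-D3/TZVP in the gas phase (above the reactant as the data set optimised it on its own) came out 18.1 kcal/mol too low. Comparing the two sides, the calculation gives a reaction energy of 15.7 kcal/mol in electronic energy at B3LYP-D3/TZVP in the gas phase (between the molecules of the two sides, each as the data set optimised it on its own). For the back reaction, imine and ynamine recombining, it gives a 50.3 kcal/mol reverse barrier in electronic energy at B3LYP-D3/TZVP in the gas phase (above the separate products, each as the data set optimised it on its own).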